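The first reactant, `C[C:7](=[O:6])[CH:5]=[C:2]=[O:4]`, carries a methyl group on the carbonyl carbon C7, whose oxygen is O6. C7 is joined to the methine carbon C5, and C5 is joined to the ketene carbon C2, which bears the terminal oxygen O4. The second reactant, `[CH:9]#[C:10][Si](C)(C)C`, has a trimethylsilyl group on C10 and a lone hydrogen on C9. The product `C[c:7]1[cH:5][c:2](=[O:4])[cH:9][c:10]([Si](C)(C)C)[o:6]1` is a six-membered ring in which O4 remains outside the ring. Two new bonds close that ring: O6-C10 forms and C2-C9 forms. In the drawn structures C7-C5 rises to a double bond, while C9-C10 drops from a triple to a double bond, O6-C7 drops to a single bond and C5-C2 drops to a single bond as well.

From the structures one would expect the carbon end of the ketene to react readily. The forecaster reasoned that C2 should be the most electrophilic site of the four-atom unit. The forecaster thought that C9 would be the accessible nucleophilic end of the triple bond (probably a mistaken polarity, as the β-silicon effect usually directs electrophiles to C10), since the silyl group was thought to shield C10 and to tolerate positive charge arising beside it. The carbon-carbon bond was therefore expected to be made while O6 and C10 would still be apart, and the oxygen-carbon bond was expected to close afterwards. The forecaster pictured the two events in distinguishable stretches of the path, so that the path would run in two stages. The forecaster judged that the alkyne would be a reluctant partner and that the acylketene would make up for this by its reactivity, and the height of the barrier was guessed on that balance. The saddle point was expected to resemble neither end of the path, and the forecaster assumed a central position.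

Two conventions are needed to follow the path: energies are given in electronic energy at B3LYP-D3(BJ)/def2-SVP in the gas phase, unless something else is named, and a barrier is counted from the complex of the two partners, and by bond order is meant the Wiberg bond order in the IAO basis. The place to look near the reactant end is the pair of contacts that will close the ring: 4% into the stretch of the path in which the bonds change, the electronic energy at B3LYP-D3(BJ)/def2-SVP in the gas phase stands at 13.0 kcal/mol above the complex of the two partners; O6-C10 is 2.55 Å long (bond order 0.03), C2-C9 is 2.42 Å long (0.09). At the top of the profile the calculation gives a barrier of 19.3 kcal/mol in electronic energy above the complex of the two partners at B3LYP-D3(BJ)/def2-SVP in the gas phase. A single-point energy on the same geometries yields a barrier of 25.7 kcal/mol in electronic energy above the complex of the two partners at ωB97M-V/def2-TZVP//B3LYP-D3(BJ)/def2-SVP in the gas phase. Regarding the height, the blind forecast of 26.0 kcal/mol for the barrier in electronic energy above the complex of the two partners at B3LYP-D3(BJ)/def2-SVP in the gas phase lies 6.7 kcal/mol over the calculated value. On where the top lies along the path, the blind forecast that the transition state would be central does not hold: judged by how far the bond changes have come, the transition state is early. Beyond the top, the same two contacts are the thing to watch toward the product end: 75% into the stretch of the path in which the bonds change, the electronic energy at B3LYP-D3(BJ)/def2-SVP in the gas phase stands at 5.5 kcal/mol below the complex of the two partners; O6-C10 is 1.86 Å long (bond order 0.69), C2-C9 is 1.53 Å long (0.95). As to the sequence, the blind forecast that C2-C9 would change before O6-C10 along the path holds: along the path O6-C10 lags behind C2-C9. The forecast that the path would run in two stages does not hold: the path has a single stage.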